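Take the step `C[c:6]1o[cH:3][c:1](N)[c:8]1N>>C[C@@:6]12O[C@@H:3]1[C:1](N)=[C:8]2N`, whose one new bond is C6-C3: what does it do to the ring of the reactant, and how far is its barrier corrected? A carbon-carbon bond forms, an aromatic carbon-carbon bond becomes a double bond, two aromatic carbon-carbon bonds become single bonds and two aromatic carbon-oxygen bonds become single bonds: this step and the other members of its class, steps that start from one molecule, taken from a public data set and computed anew, share this pattern of bonds. The class takes in which changing bonds share an atom and leaves out all else in a structure; in size the members go up to 10 non-hydrogen atoms. The reactant is a furan, a single molecule with a five-membered ring that runs from the oxygen to C3, C1, C8 and C6 and back to the oxygen. The two carbons bonded to the oxygen are C3, which carries a hydrogen, and C6, which carries a methyl group. The two carbons between them, C1 and C8, are bonded to each other, and each carries an amino group. Drawn with alternating bonds, the ring has C6-C8 and C1-C3 as its double bonds and C8-C1 as a single bond. The new bond C6-C3 closes across the ring, between the two carbons that flank the oxygen. C6-C8 drops to a single bond. C1-C3 drops to a single bond. C8-C1 rises to a double bond. The product is an isomer with two new rings that share C6-C3: a three-membered ring of C6, C3 and the oxygen, and a four-membered ring of C6, C3, C1 and C8. C6 now bears the methyl group, the oxygen, C3 and C8; C3 bears the hydrogen, the oxygen, C6 and C1. Both are drawn with a defined configuration. C1 and C8, each with its amino group, are the two ends of the double bond. Measured from the minimum at the reactant end of the path, the two barriers share one level, B3LYP-D3(BJ)/def2-SVP, which also gave geometries and harmonic frequencies; the gas counts as ideal, 1 atm, 298.15 K; in this class one molecule passes through the saddle point. The Gibbs free energy of activation is the electronic barrier plus the changes in zero-point energy and thermal enthalpy, plus the entropy term, which is minus the temperature times the change in entropy. For this step the calculation gives 92.5 kcal/mol in electronic energy and 89.3 kcal/mol in free energy: its correction is -3.2 kcal/mol. One molecule keeps its translation and nearly all its rotation: the entropy term alone comes to -0.4 kcal/mol. Counted over 57 of the class's steps, the correction has a median of -2.7 kcal/mol; the middle four fifths reach from -3.5 kcal/mol to -1.8 kcal/mol; the step told here lies inside that range. On a further step of the class take 2.7 kcal/mol off the electronic barrier and keep a margin of 0.9 kcal/mol: that held in at least four of five counted steps. Tried on this step: 92.5 kcal/mol with 2.7 kcal/mol taken off comes to 89.8 kcal/mol; the calculation gives 89.3 kcal/mol: 0.5 kcal/mol off, inside the margin.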